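Student: When someone quotes the barrier of this cycloaddition, which number do they mean?

Tutor: Look at the drawn structures before any number. The diene `[CH2:4]=[CH:9][C:3](=[CH2:1])C1CC1` carries a cyclopropyl ring on C3, while its two ends, C1 and C4, are plain methylene groups. The alkene `N#C/[CH:8]=[CH:2]/Cl` has a cyano group on C8 and a chlorine on C2, on opposite sides of the double bond. In the product `N#C[C@H:8]1[CH2:1][C:3](C2CC2)=[CH:9][CH2:4][C@@H:2]1Cl` two new bonds appear: C4-C2 forms and C1-C8 forms. Between them C9-C3 rises to a double bond, while C1-C3, C4-C9 and C8-C2 drop to single bonds. At the endo transition state the reacting atoms make a ring of six.

From the structures alone, the forecaster reasoned that a plain diene with a simple alkene was the reference to start from. It reasoned that the cyano group and the cyclopropyl group would each take something off that reference. The chlorine on C2 and the cost of arranging the diene were expected to push back a little. For the reaction energy, the forecaster thought that trading two pi bonds for two sigma bonds should release a lot. It reasoned that losing the conjugation of the cyano group with the alkene would offset a part of that gain.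

Now the convention for the energies: what follows is electronic energy at ωB97M-V/def2-TZVP on geometries from B3LYP-D3(BJ)/def2-SVP in the gas phase wherever nothing else is named, with each barrier counted from the separated molecules. With that fixed, the saddle point stands at a barrier of 19.1 kcal/mol in electronic energy above the separated molecules at ωB97M-V/def2-TZVP//B3LYP-D3(BJ)/def2-SVP in the gas phase. On this number, the blind forecast of 18.5 kcal/mol for the barrier in electronic energy above the separated molecules at ωB97M-V/def2-TZVP//B3LYP-D3(BJ)/def2-SVP in the gas phase lies 0.6 kcal/mol under the calculated value and counts as a hit. The product side gives a reaction energy in electronic energy between the separate, relaxed molecules of the two sides at ωB97M-V/def2-TZVP//B3LYP-D3(BJ)/def2-SVP in the gas phase that comes to -50.8 kcal/mol. The blind forecast of -37.0 kcal/mol for the reaction energy in electronic energy between the separate, relaxed molecules of the two sides at ωB97M-V/def2-TZVP//B3LYP-D3(BJ)/def2-SVP in the gas phase lies 13.8 kcal/mol over the calculated value.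

That was the bare electronic energy, and the same saddle point has other kinds. With vibrations in their ground state one gets a barrier of 20.7 kcal/mol in electronic energy with zero-point energy above the separated molecules at ωB97M-V/def2-TZVP//B3LYP-D3(BJ)/def2-SVP in the gas phase. The thermal step after that leads to a barrier of 19.9 kcal/mol in enthalpy above the separated molecules at ωB97M-V/def2-TZVP//B3LYP-D3(BJ)/def2-SVP in the gas phase.

The free energy of activation is the difference in free energy between the transition state and the starting molecules, the quantity that enters a rate expression. In its simplest form the calculation yields a barrier of 34.0 kcal/mol in free energy (harmonic, 1 atm) above the separated molecules at ωB97M-V/def2-TZVP//B3LYP-D3(BJ)/def2-SVP in the gas phase. Treating the low modes differently and changing the standard state brings a barrier of 32.7 kcal/mol in free energy (low modes after Grimme, 1 M) above the separated molecules at ωB97M-V/def2-TZVP//B3LYP-D3(BJ)/def2-SVP in the gas phase.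

Next, keep the geometries and change the level: the barrier in electronic energy above the separated molecules in the gas phase, always with the saddle point and the minima on both sides as optimised at B3LYP-D3(BJ)/def2-SVP, comes to 12.3 kcal/mol at B3LYP-D3(BJ)/def2-SVP, 14.8 kcal/mol at M06-2X/6-31G(d), 13.6 kcal/mol at PBE0-D3(BJ)/def2-TZVP and 19.1 kcal/mol at ωB97M-V/def2-TZVP.

Last comes the medium. For the polar solvent, going from the gas phase to the SMD (solvation model based on density) continuum model of acetonitrile at B3LYP-D3(BJ)/def2-SVP, in electronic energy, moves the barrier, counted from the separated molecules, by 0.6 kcal/mol, which counts as about the same. For the other one, going from the gas phase to the SMD (solvation model based on density) continuum model of toluene at B3LYP-D3(BJ)/def2-SVP, in electronic energy, moves the barrier, counted from the separated molecules, by 0.1 kcal/mol, which counts as about the same.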